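What happens to the barrier and to the transition state of the reaction `[CH:1]#[N+:3][S-:5].C[C:6](C)=[CH:9]c1ccccc1Cl>>C[C:6]1(C)[S:5][N:3]=[CH:1][C@@H:9]1c1ccccc1Cl` when the 2-chlorophenyl group on C9 is replaced by a pentafluorophenyl group?

Begin with the alkene. C6 bears two methyl groups, and C9 bears one hydrogen and the aryl ring. The 2-chlorophenyl member has one chlorine on a ring carbon beside the point of attachment, and the pentafluorophenyl member has a fluorine on each of the five free ring positions. The partner `[CH:1]#[N+:3][S-:5]` brings C1 at one end and S5 at the other, with N3 between them. C1-C9 and S5-C6 form, C1-N3 drops from a triple to a double bond, and C9-C6 drops to a single bond. The drawn product `C[C:6]1(C)[S:5][N:3]=[CH:1][C@@H:9]1c1ccccc1Cl` contains a five-membered ring of one sulfur, one nitrogen and three carbons. The varied group stands directly on C9, an atom that gains a bond.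

What could one expect from this change? The forecaster reasoned that the partner reacts best with an alkene poor in electrons. It thought that the five fluorines would pull density out of the alkene pi bond and lower its acceptor orbital. The forecaster pictured negative charge building up on C9, and it expected the pentafluorophenyl ring to stabilise that charge better than a ring with one ortho chlorine. The forecaster concluded that the pentafluorophenyl member would have the lower barrier, and it guessed the size of the gap.

Energies are given in electronic energy at ωB97M-V/def2-TZVP//B3LYP-D3(BJ)/def2-SVP in the gas phase, unless something else is named, and a barrier is counted from the separated molecules. The blind forecast that the pentafluorophenyl member would have the lower barrier does not hold: the barrier in electronic energy above the separated molecules at ωB97M-V/def2-TZVP//B3LYP-D3(BJ)/def2-SVP in the gas phase for the 2-chlorophenyl member, 9.8 kcal/mol, is lower than that for the pentafluorophenyl member, 11.6 kcal/mol. For the gap between the two members, the barrier in electronic energy above the separated molecules at ωB97M-V/def2-TZVP//B3LYP-D3(BJ)/def2-SVP in the gas phase of the 2-chlorophenyl member lies 1.8 kcal/mol below that of the pentafluorophenyl member. The blind forecast of 2.5 kcal/mol for the gap by which the pentafluorophenyl member would lie below the other, both barriers taken in electronic energy above the separated molecules at ωB97M-V/def2-TZVP//B3LYP-D3(BJ)/def2-SVP in the gas phase, came out 4.3 kcal/mol too large.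

The saddle point of each member comes next. The bond to ask about is C1-C9, formed at the atom that carries the varied group. For the two forming bonds the calculation has 2.20 Å for C1-C9 and 2.87 Å for S5-C6 at the transition state of the 2-chlorophenyl member, against 2.23 Å for C1-C9 and 2.83 Å for S5-C6 at the transition state of the pentafluorophenyl member. Bond orders are Wiberg bond orders in the IAO basis, at B3LYP-D3(BJ)/def2-SVP. The two members are about the same in the C1-C9 distance and the mean share of their change in bond order that the two forming bonds have made, all at the transition state.

The other forming bond is S5-C6, at the carbon with the two methyl groups, one atom removed from the varied group. S5-C6 at the transition state of the 2-chlorophenyl member, 2.87 Å, is longer than that bond at the transition state of the pentafluorophenyl member, 2.83 Å.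

How evenly do the two new bonds change? The synchronicity at the transition state of the pentafluorophenyl member, 0.93, is larger than that at the transition state of the 2-chlorophenyl member, 0.87, and at the transition state of the pentafluorophenyl member, C1-C9 and S5-C6 are about equally far along. The transition state is early in both members.

Where does the step end? The reaction energy in electronic energy between the separate, relaxed molecules of the two sides at ωB97M-V/def2-TZVP//B3LYP-D3(BJ)/def2-SVP in the gas phase for the pentafluorophenyl member, -49.6 kcal/mol, is higher than that for the 2-chlorophenyl member, -52.2 kcal/mol.

Last comes the pair of barriers from the geometry optimisation: the barrier in electronic energy above the separated molecules at B3LYP-D3(BJ)/def2-SVP in the gas phase for the pentafluorophenyl member, 6.0 kcal/mol, is higher than that for the 2-chlorophenyl member, 4.6 kcal/mol.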